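Question: which bonds change in the step `C[CH:2]=[CH2:8].O[CH:7]([OH:5])[CH3:3]>>O[CH:7]=[O:5].C[CH:2]([CH3:8])[CH3:3]`, and what does its barrier come to? As drawn, `[CH2:8]=[CH:2]C` is propene: its double bond joins C2, which bears a methyl group and one hydrogen, to the terminal methylene carbon C8. The partner `[CH3:3][CH:7](O)[OH:5]` is a geminal diol: C7 bears the methyl carbon C3, one hydrogen and two hydroxyl groups, and the oxygen of one of these groups is O5, with its hydrogen H5. The bonds that change in this step: a carbon-carbon bond forms, a carbon-hydrogen bond forms, a carbon-carbon bond breaks, a hydrogen-oxygen bond breaks, a carbon-oxygen single bond becomes a double bond and a carbon-carbon double bond becomes a single bond; the members of its class, steps that start from two molecules, drawn from a public data set and recomputed here, share this pattern. The sorting looks at the changing bonds and at which of them share an atom, at nothing beyond in the molecules; the members hold up to 10 non-hydrogen atoms. On the diol side, the O5-H5 bond breaks and the C7-C3 bond breaks, so O5 parts with its hydrogen and C7 with its methyl group. The C7-O5 bond rises to a double bond. On the propene side, the H5-C8 bond forms, the C3-C2 bond forms, and C2-C8 drops to a single bond. At the saddle point the reacting atoms C2, C8, H5, O5, C7 and C3 form a ring of six atoms. In the products, formic acid `[O:5]=[CH:7]O` has C7 bearing one hydrogen, one hydroxyl group and the double-bonded O5, and isobutane `C[CH:2]([CH3:8])[CH3:3]` has C2 bearing one hydrogen and three methyl groups, among them C3 and C8. The two barriers told here count from the separated molecules; in this class two molecules meet at the saddle point; all at B3LYP-D3(BJ)/def2-SVP, geometries and harmonic frequencies too, as ideal gases at 298.15 K and 1 atm each. Zero-point energy, thermal enthalpy and entropy all change on the way up; the first two changes, and minus the temperature times the third, make the electronic barrier a free energy of activation. This step's barrier: 71.7 kcal/mol in electronic energy, 80.9 kcal/mol in free energy; the correction is +9.2 kcal/mol. By itself the entropy term is +12.1 kcal/mol: two molecules that moved freely are one unit at the saddle point, and that motion is now vibration. In the 67 steps counted for this class the median correction is +9.3 kcal/mol, four in five from +7.6 kcal/mol to +10.8 kcal/mol; this step's correction lies inside that range. With 9.3 kcal/mol added, the electronic barrier met the barrier in free energy within 1.7 kcal/mol in at least four of five counted steps; the same serves for a further step of the class. Checked on this step itself: 81.0 kcal/mol from the rule, 80.9 kcal/mol from the calculation, a distance of 0.1 kcal/mol, inside the margin.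

How often such an estimate holds was counted on some computed cases of the class; for further cases it may hold less often.

With the geometries unchanged, a better level, ωB97M-V/def2-TZVP, gives this step an electronic barrier of 82.4 kcal/mol.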